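The forecaster thought first of the two fluorines, and it reasoned that they would be the special feature of this step. The reaction as drawn is `F[C@H:8]([CH:7]=[CH2:1])[C@H:6](F)[CH:2]=[CH2:5]>>F/[CH:8]=[CH:7]/[CH2:1][CH2:5]/[CH:2]=[CH:6]/F`. The step drawn here, read from left to right, is a Cope rearrangement. In the reactant, C8 and C6 are bonded to each other, and each carries one fluorine and one hydrogen. C8 is also joined to C7, which is double-bonded to the methylene end C1. C6 is likewise joined to C2, which is double-bonded to the methylene end C5. The bond C8-C6 breaks and the new bond C1-C5 forms. C7-C8 and C6-C2 rise to double bonds, while C1-C7 and C2-C5 drop to single bonds. The product is an open chain with C1 and C5 as its two inner methylene carbons, and each fluorine now stands on a carbon of a double bond.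

The forecaster reasoned that the ends of the two allyl halves would carry partial radical or ionic character at the saddle point. It reasoned that a fluorine on such an end would help through lone-pair donation into the developing p orbital and would also withdraw density inductively. The forecaster argued that two such substituents should weaken the breaking bond in the reactant and favour its lengthening. The saddle point should then be more dissociative than that of the unsubstituted parent, with the breaking bond stretched further and the forming bond still long. The forming bond was expected to stay somewhat longer than the breaking one. The forecaster reasoned that the product side would also be favoured, since two fluoroalkenes, which it mistakenly took to be conjugated although saturated carbons separate them, would replace two fluorinated saturated centres on a single bond. Both effects should bring the barrier somewhat below that of the unsubstituted parent. The forecaster concluded that bond breaking and bond making would proceed to a comparable degree, and that the transition state would be best called central.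

The energies come first. Energies are given in enthalpy at PBE0-D3(BJ)/def2-TZVP//B3LYP-D3(BJ)/def2-SVP in the gas phase and a barrier is counted from the reactant at its lowest located minimum, unless something else is named. Now the height of the climb. The barrier in enthalpy above the reactant at its lowest located minimum in the gas phase, always with the saddle point and the minima on both sides as optimised at B3LYP-D3(BJ)/def2-SVP, comes to 33.4 kcal/mol at B3LYP-D3(BJ)/def2-SVP, 32.6 kcal/mol at B3LYP-D3(BJ)/6-31G(d), 36.8 kcal/mol at M06-2X/6-31G(d), 37.8 kcal/mol at ωB97X-D/def2-TZVP and 32.4 kcal/mol at PBE0-D3(BJ)/def2-TZVP. The blind forecast of 29.0 kcal/mol for the barrier in enthalpy above the reactant at its lowest located minimum at PBE0-D3(BJ)/def2-TZVP//B3LYP-D3(BJ)/def2-SVP in the gas phase came out 3.4 kcal/mol too low. Between the two ends of the step the calculation places a reaction energy of -1.5 kcal/mol at PBE0-D3(BJ)/def2-TZVP//B3LYP-D3(BJ)/def2-SVP in the gas phase, in enthalpy, between the reactant and the product, each at its lowest located minimum. A surrounding medium is the next question. Going from the gas phase to the SMD (solvation model based on density) continuum model of acetonitrile at B3LYP-D3(BJ)/def2-SVP, in electronic energy, moves the barrier, counted from the reactant at its lowest located minimum, by 0.8 kcal/mol: the two values count as about the same. Going from the gas phase to the SMD (solvation model based on density) continuum model of toluene at B3LYP-D3(BJ)/def2-SVP, in electronic energy, moves the barrier, counted from the reactant at its lowest located minimum, by 0.6 kcal/mol: the two values count as about the same.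

Geometry comes next. The optimised structures have C8-C6 at 1.53 Å at the reactant end of the path and C8-C6 at 2.04 Å at the transition state. The forecast of 2.10 Å for C8-C6 came out 0.06 Å too long, which counts as a hit. The new bond shows C1-C5 at 1.55 Å at the product end of the path and C1-C5 at 2.10 Å at the transition state. The forecast of 2.20 Å for C1-C5 came out 0.10 Å too long, which counts as a hit. C8-C6 at the transition state, 2.04 Å, is shorter than C1-C5, 2.10 Å.

A second measure comes from the electronic structure, and the bond orders are of Wiberg's kind, in the IAO basis and the charges are IAO charges, at B3LYP-D3(BJ)/def2-SVP. At the saddle point the calculation has C1-C5 with a bond order of 0.45 at the transition state and C8-C6 with a bond order of 0.47. The bonds drawn single in the reactant show C7-C8 with a bond order of 1.37 and C6-C2 with a bond order of 1.37. The bonds drawn double in the reactant show C1-C7 with a bond order of 1.46 and C2-C5 with a bond order of 1.46. Along the path the bonds change in one stage. C1-C5 stands at 45% of its change in bond order at the transition state, and C8-C6 stands at 52% of its change in bond order. The two forming and breaking bonds have made 49% of their change in bond order on average. The blind forecast that the transition state would be central holds: this is a central transition state.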